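How high is the barrier of this step? The drawing comes first: `[Au+:4]<-1(<-[P:3](C(C)C)(C(C)C)C(C)C)<-[CH:1]#[C:6]1CN[C:2](C1=CC([C@@](O1)(c1scc(C)c1)C)=O)=[O:5]>>[Au:4](/[CH:1]=[C:6]1/[O:5][C:2](C2O[C@@](C)(c3scc(C)c3)C(=O)C=2)=[NH+]C1)<-[P:3](C(C)C)(C(C)C)C(C)C`

What happens here is the attack of an amide oxygen on an alkyne bound to gold. The alkyne is terminal: C1 carries hydrogen, and C6 carries a methylene joined to the nitrogen of the amide, whose carbon C2 bears O5 and a furanone ring. That furanone holds a carbon with a methyl group and a methylthiophene ring. The origin of energies and structures is the neural network potential OrbMol v2. In the drawing C6-O5 forms while Au4-C6 breaks. In the starting complex Au4 bears triisopropylphosphine, and C1 with C6 forms one side-on hold on it. The complex carries one positive charge in all, and no counterion was included.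

The forecaster saw the structures, the type of step, the method and a remark on the start, and no number. The forecaster reasoned that the strong donor phosphine, trans to the alkyne, left the gold cation somewhat less electrophilic yet readily supported a slip toward a firm sigma bond at C1. With a terminal alkyne, it placed gold nearer C1 than C6, leaving C6 polarised and open to attack. It judged the tether through the methylene and the nitrogen short but strained, with the anti arrangement of oxygen and gold reachable at modest distortion. The electron-poor furanone on C2, it argued, weakened the nucleophilicity of O5 a little while helping to spread the growing charge, and it raised its barrier only slightly. It took the amide to start already in the proper conformation. It judged the step clearly downhill, as charge moved to a well-delocalised oxazolinium and strong gold-vinyl and carbon-oxygen bonds formed, offset partly by ring strain and the lost pi bond. It pictured an early-to-middle saddle point, with the metal slipping toward C1.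

The new ring holds C6, O5, C2, the nitrogen and the methylene. C6-O5 is 2.10 Å at the top and 1.48 Å at the finish. On C6-O5 in the transition structure the forecaster said 2.05 Å, which is 0.05 Å too short. Au4-C6 is 2.72 Å at the top, against 2.34 Å at the outset and 3.01 Å at the finish. The forecast of 2.75 Å for Au4-C6 at the saddle turned out 0.03 Å too long. Au4-C1 measures 2.12 Å at the top, against 2.25 Å at the outset and 2.06 Å at the finish. C1-C6 goes from 1.22 Å through 1.25 Å at the top to 1.31 Å. At the top the angle P3-Au4-C1 is 176°, at the finish 178°. OrbMol v2 approximates ωB97M-V/def2-TZVPD, and a small network taught at that level on similar steps corrected the electronic energies. At the finish O5 is bonded to both C2 and C6, and the nitrogen carries a hydrogen and the positive charge. O5-C2 is 1.22 Å at the outset, 1.23 Å at the top and 1.28 Å at the finish. Gas-phase electronic energy is meant, measured from the starting form. The step has an activation barrier of 16.1 kcal/mol. The barrier rests on a single initial conformer. On the barrier the forecaster offered 10.5 kcal/mol, which is 5.6 kcal/mol too low. The end lies 3.6 kcal/mol above the start. That leaves 12.5 kcal/mol for the reverse step. For the end minus the start the forecast stood at -14.0 kcal/mol, 17.6 kcal/mol too low.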